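Which bonds change in this step, between which labelled atoms, and what barrier does it carry? In `N#C[C:3]1=[CH:2]C[CH:4]=[CH:1]1` a cyano group sits on C3, next to C2 and C1, and a methylene group links C2 to C4 in the five-membered carbon ring. In `FC(F)(F)[CH:6]=[O:8]` a trifluoromethyl group and a hydrogen sit on C6, which carries the double bond to O8. The step as drawn is `N#C[C:3]1=[CH:2]C[CH:4]=[CH:1]1.FC(F)(F)[CH:6]=[O:8]>>N#C[C:3]1=[CH:1][C@H:4]2C[C@@H:2]1[O:8][C@H:6]2C(F)(F)F`. The step drawn here, read from left to right, is a hetero-Diels-Alder reaction of a diene with a heterodienophile.

The ring molecule is the diene: its double bonds are C3-C2 and C4-C1, and the single bond C1-C3 joins them. Its ends are C2 and C4, and each bears a hydrogen. C2 is bonded directly to C3, the carbon with the cyano group, while C4 is bonded to C1, which bears a hydrogen. The heterodienophile is the aldehyde, with C6-O8 as its double bond.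

Two bonds form. C4-C6 forms between the diene end C4 and the aldehyde carbon that bears the trifluoromethyl group. C2-O8 forms between the diene end C2, adjacent to the carbon with the cyano group, and the aldehyde oxygen. In the same step C1-C3 rises to a double bond, while C4-C1, C3-C2 and C6-O8 each drop to a single bond. At the saddle point the reacting atoms form a ring of six atoms, and the shape is endo.

The product `N#C[C:3]1=[CH:1][C@H:4]2C[C@@H:2]1[O:8][C@H:6]2C(F)(F)F` is bicyclic: a new six-membered ring holds O8, and the methylene group bridges C2 and C4. The cyano group now stands on the new double bond C1-C3, and C6 is a ring carbon bearing a hydrogen and the trifluoromethyl group.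

Both barriers are electronic energies in the gas phase, counted from the separated molecules, on geometries from B3LYP-D3(BJ)/def2-SVP. This step's barrier is 13.6 kcal/mol at M06-2X/def2-TZVP and 13.1 kcal/mol at ωB97M-V/def2-TZVP: it moves by -0.5 kcal/mol. Its class, 638 steps computed alike, has a median of -0.2 kcal/mol for that change, with eight of ten from -1.2 kcal/mol to +0.8 kcal/mol: this step lies inside that span. The class's median move, -0.2 kcal/mol, is small: what counts on a next step of this class computed alike is the allowance: the barrier at M06-2X/def2-TZVP with the median added came within 1.0 kcal/mol of the barrier at ωB97M-V/def2-TZVP in eight of ten or more of these steps. Tried on this step: 13.4 kcal/mol expected, 13.1 kcal/mol found at ωB97M-V/def2-TZVP: off by 0.3 kcal/mol, inside the allowance.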